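Which bonds change in `C[Si](C)(C)O[C@H:8](C)/[CH:1]=[CH:9]\[CH:7]=[CH2:6]>>C[Si](C)(C)O/[C:8](C)=[CH:1]/[CH:9]=[CH:7]\[CH3:6]`, and what does each reacting atom carry on either side?

H8-C6 has to form and H8-C8 has to break. As drawn, from left to right, this step is a [1,5]-sigmatropic hydrogen shift.

Start with the reactant. C8 is a stereocentre as drawn, and it carries four different partners: the hydrogen H8, a methyl group, an oxygen that leads on to a trimethylsilyl group, and the alkene carbon C1. From C1 runs a chain of four carbons: C1 is double-bonded to C9, C9 is singly bonded to C7, and C7 is double-bonded to the terminal methylene carbon C6. The double bond between C1 and C9 is drawn cis, with C8 and C7 on the same side. The oxygen and the methyl group stand on C8, outside the diene chain, and their bonds to C8 are absent from the list of bonds that change.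

H8 leaves C8 and arrives at C6, at the other end of the chain. In the same step, C8-C1 rises to a double bond, C1-C9 drops to a single bond, C9-C7 rises to a double bond, and C7-C6 drops to a single bond.

New in the product are the double bonds between C8 and C1 and between C9 and C7, and a methyl group at the chain end, where C6 now bears the former H8. C8 now bears no hydrogen and is no stereocentre; it carries the methyl group, the silylated oxygen and C1. The new double bond between C9 and C7 is drawn cis, with C1 and C6 on the same side.

On geometries from B3LYP-D3(BJ)/def2-SVP throughout: electronic energies in the gas phase, with barriers from the reactant at its lowest located minimum. From B3LYP/def2-SVP to B3LYP-D3(BJ)/def2-SVP this step's barrier goes from 34.1 kcal/mol to 32.3 kcal/mol: by -1.8 kcal/mol. Eight of ten of the 502 steps of its class computed alike show a move between -2.9 kcal/mol and +0.6 kcal/mol, with a median of -1.2 kcal/mol: this step lies inside that span. Add the class's median to a barrier at B3LYP/def2-SVP: in eight of ten or more of these steps the sum lay within 1.8 kcal/mol of the barrier at B3LYP-D3(BJ)/def2-SVP; on a next step of the class allow for as much. For this step too the sum came within the allowance: 32.9 kcal/mol, 0.6 kcal/mol from its barrier at B3LYP-D3(BJ)/def2-SVP.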